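`c1ccc([N+:7](=[NH:3])[NH-:6])cc1.C[C:4]#[C:9]C`

The ring I start from is the one at the saddle point: five reacting atoms, N3, N7, N6, C9 and C4. I write the step down as drawn: `c1ccc([N+:7](=[NH:3])[NH-:6])cc1.C[C:4]#[C:9]C>>C[C:4]1=[C:9](C)[NH:6][N:7](c2ccccc2)[NH:3]1`. The step drawn here, read from left to right, is a 1,3-dipolar cycloaddition of an azimine to an alkyne.

I read the left side. The phenyl ring hangs on N7. N7 carries N3 through a double bond and N6 through a single bond. N7 bears the positive charge and N6 the negative one. The partner is a chain of four carbons, with the triple bond between C4 and C9 and a methyl group on each of them.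

Now the right side. N3-C4 is a new bond. N6-C9 is a new bond. So two bonds form, and the product holds a five-membered ring. N3-N7 drops to a single bond. C4 and C9 stay joined, drawn with a double bond. N3 and N6 each keep their hydrogen, N7 keeps the phenyl ring, and the formal charges are gone.

Next I fix my ground. The saddle point and the minima on both sides were optimised at B3LYP-D3(BJ)/def2-SVP. Every other level here is a single point on those geometries. Two questions are open. How high is the barrier, and what is the energy of the whole step? And what shift does each other level bring?

Energies are given in electronic energy at B3LYP-D3(BJ)/def2-SVP in the gas phase, unless something else is named, and a barrier is counted from the separated molecules. For these two molecules the calculation gives a barrier of 19.3 kcal/mol in electronic energy above the separated molecules at B3LYP-D3(BJ)/def2-SVP in the gas phase. The whole step comes with a -53.0 kcal/mol reaction energy in electronic energy between the separate, relaxed molecules of the two sides at B3LYP-D3(BJ)/def2-SVP in the gas phase.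

I take the basis sets one after another. What does B3LYP-D3(BJ)/6-31G(d) give? This single point yields a barrier of 18.9 kcal/mol in electronic energy above the separated molecules at B3LYP-D3(BJ)/6-31G(d)//B3LYP-D3(BJ)/def2-SVP in the gas phase. For the whole step I have a -51.1 kcal/mol reaction energy in electronic energy between the separate, relaxed molecules of the two sides at B3LYP-D3(BJ)/6-31G(d)//B3LYP-D3(BJ)/def2-SVP in the gas phase. Now the shift: set against B3LYP-D3(BJ)/def2-SVP, B3LYP-D3(BJ)/6-31G(d)//B3LYP-D3(BJ)/def2-SVP moves the barrier, counted from the separated molecules, by 0.4 kcal/mol, which counts as about the same, both in electronic energy in the gas phase.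

One level remains. What does B3LYP-D3(BJ)/def2-TZVP give? Its single point comes out with a barrier of 21.9 kcal/mol in electronic energy above the separated molecules at B3LYP-D3(BJ)/def2-TZVP//B3LYP-D3(BJ)/def2-SVP in the gas phase. The whole step now carries a -44.9 kcal/mol reaction energy in electronic energy between the separate, relaxed molecules of the two sides at B3LYP-D3(BJ)/def2-TZVP//B3LYP-D3(BJ)/def2-SVP in the gas phase. I close with the shift: set against B3LYP-D3(BJ)/def2-SVP, B3LYP-D3(BJ)/def2-TZVP//B3LYP-D3(BJ)/def2-SVP raises the barrier, counted from the separated molecules, by 2.7 kcal/mol, both in electronic energy in the gas phase.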